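Let us start with what is drawn on the board. The reactant is `[H]/N=[C:3](\[N:5]=[CH:4]/C)[O:7]C`. C3 carries three things: the methoxy oxygen O7, an imino nitrogen with its hydrogen, and the bridging nitrogen N5. N5 is doubly bonded to C4, and C4 bears a hydrogen and a methyl group. The product is `C[O:7][CH:4](C)[N:5]=[C:3]=N`. There O7 sits on C4, which now has four single bonds, and C3 is left between two nitrogens with a double bond to each. So the methoxy group moves across N5. C3-O7 breaks and C4-O7 forms. C4-N5 drops to a single bond, while C3-N5 rises to a double bond. The reacting atoms C3, N5, C4 and O7 form a ring of four atoms at the transition state.

What would one expect with nothing but these structures in hand? The forecaster reasoned that a ring this small is costly to reach. It reasoned that a lone pair on O7 could reach for C4 while the nitrogen lone pairs push toward the cumulated product, and it expected this to ease the cost without removing it. The forecaster thought that the product gives up the conjugation of the reactant, so its guessed barrier came from these considerations weighed against each other. On the sequence, the forecaster argued that both nitrogens on C3 could support positive character there as the oxygen leaves, so C3-O7 should change before C4-O7. The transition state was expected to be central. Both bond changes were expected to run in one stage around one saddle point.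

Now we walk the path from the reactant end. Two conventions go on the board before anything else: barriers are counted from the minimum at the reactant end of the path; unless something else is named they are given in electronic energy, in the gas phase, at B3LYP-D3(BJ)/def2-SVP, and bond orders are Wiberg bond orders in the IAO basis.

We watch the oxygen and its two carbons, and our opening stop is partway up the climb: at 25% of the stretch of the path in which the bonds change the electronic energy at B3LYP-D3(BJ)/def2-SVP in the gas phase is 45.2 kcal/mol above the minimum at the reactant end of the path, with C4-O7 at 2.13 Å (bond order 0.17), C3-O7 at 1.45 Å (0.87).

Next we look at the same two distances at the top of the profile, where at 49% of that stretch the energy is 51.2 kcal/mol, with C4-O7 at 1.80 Å (bond order 0.51), C3-O7 at 1.53 Å (0.72). For the location of the saddle point, the transition state comes at 48% of the stretch of the path in which the bonds change.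

How high is the climb, then? The path's own top corresponds to a barrier of 51.2 kcal/mol in electronic energy above the minimum at the reactant end of the path at B3LYP-D3(BJ)/def2-SVP in the gas phase. A single-point energy on the same geometries yields a barrier of 51.4 kcal/mol in electronic energy above the minimum at the reactant end of the path at ωB97M-V/def2-TZVP//B3LYP-D3(BJ)/def2-SVP in the gas phase. Against that height, the blind forecast of 40.0 kcal/mol for the barrier in electronic energy above the minimum at the reactant end of the path at B3LYP-D3(BJ)/def2-SVP in the gas phase lies 11.2 kcal/mol under the calculated value.

Where along the way does each carbon-oxygen bond reach its midpoint? In the calculation C4-O7 reaches half of its change at 48% of the stretch of the path in which the bonds change, and C3-O7 reaches half of its change at 66% of that stretch. Concerning the sequence, the blind forecast that C3-O7 would change before C4-O7 along the path has the numbers leaning against it: they put C4-O7 ahead, though not by enough on every measure for a firm call.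

The forecast that the transition state would be central holds: judged by how far the bond changes have come, the transition state is central.

As for the form of the profile, the forecast that the path would run in one stage holds: the path has a single stage.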